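In `FC(F)(F)O[CH2:3]/[CH:9]=[CH:2]\[CH:8]=[CH2:1]` the migrating hydrogen H3 sits on C3, a saturated carbon that also carries the oxygen of the trifluoromethoxy group and is joined to C9. From C9 the chain runs through C2 and C8 to the terminal methylene carbon C1, with double bonds drawn at C9-C2 and C8-C1 and a cis arrangement at C9-C2. In the product `FC(F)(F)O/[CH:3]=[CH:9]\[CH:2]=[CH:8]/[CH3:1]` H3 has moved to the other end of the chain. The H3-C3 bond breaks and the H3-C1 bond forms. C3-C9 rises to a double bond, as does C2-C8. C9-C2 drops to a single bond, and so does C8-C1. C1 becomes a methyl carbon, and the oxygen now stands on a doubly bonded carbon.

The forecaster reasoned that a hydrogen passed across such a chain should face a high intrinsic climb, since one bond to hydrogen would be partly broken and another partly made in a cyclic array. It thought that the oxygen on C3 should help through its lone pair, and that the trifluoromethyl group would temper this help. The forecaster assumed that the lowest reactant minimum would be an extended shape of the diene, so that a conformational cost should be folded into the barrier. For the reaction energy, the forecaster argued that the oxygen lone pair would conjugate with the whole diene in the product, and that the new methyl hydrogens should be bound more strongly. It expected the cis arrangements left in the product chain to offset part of this.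

A convention comes before any value: energies are given in electronic energy at ωB97M-V/def2-TZVP//B3LYP-D3(BJ)/def2-SVP in the gas phase, unless something else is named, and a barrier is counted from the reactant at its lowest located minimum. The saddle point then stands at a 39.7 kcal/mol barrier in electronic energy above the reactant at its lowest located minimum at ωB97M-V/def2-TZVP//B3LYP-D3(BJ)/def2-SVP in the gas phase. On the height of the climb, the blind forecast of 34.0 kcal/mol for the barrier in electronic energy above the reactant at its lowest located minimum at ωB97M-V/def2-TZVP//B3LYP-D3(BJ)/def2-SVP in the gas phase lies 5.7 kcal/mol under the calculated value. The two ends of the step are separated by a reaction energy of -3.6 kcal/mol in electronic energy between the separate, relaxed molecules of the two sides at ωB97M-V/def2-TZVP//B3LYP-D3(BJ)/def2-SVP in the gas phase. The blind forecast of -5.0 kcal/mol for the reaction energy in electronic energy between the separate, relaxed molecules of the two sides at ωB97M-V/def2-TZVP//B3LYP-D3(BJ)/def2-SVP in the gas phase lies 1.4 kcal/mol under the calculated value and counts as a hit.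

The same saddle point carries other values once the kind of energy changes. For the zero-point energy, going from electronic energy to electronic energy with zero-point energy at B3LYP-D3(BJ)/def2-SVP in the gas phase lowers the barrier, counted from the reactant at its lowest located minimum, by 3.0 kcal/mol. Going from electronic energy to enthalpy at B3LYP-D3(BJ)/def2-SVP in the gas phase lowers the barrier, counted from the reactant at its lowest located minimum, by 3.7 kcal/mol. With the entropy term included, the calculation finds a 38.4 kcal/mol barrier in free energy (harmonic, 1 atm) above the reactant at its lowest located minimum at ωB97M-V/def2-TZVP//B3LYP-D3(BJ)/def2-SVP in the gas phase. In the treatment of low modes after Grimme, the entropy of each vibration lies between that of a harmonic oscillator and that of a free rotor, closer to the rotor the softer the vibration, while zero-point energy and enthalpy stay harmonic. Treated in this way, the step has a 37.8 kcal/mol barrier in free energy (low modes after Grimme, 1 atm) above the reactant at its lowest located minimum at ωB97M-V/def2-TZVP//B3LYP-D3(BJ)/def2-SVP in the gas phase. At the other standard state it has a 37.8 kcal/mol barrier in free energy (low modes after Grimme, 1 M) above the reactant at its lowest located minimum at ωB97M-V/def2-TZVP//B3LYP-D3(BJ)/def2-SVP in the gas phase.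

The starting point of the count is the remaining choice. Followed back along the path from the saddle point, the step shows a 38.0 kcal/mol barrier in electronic energy above the minimum at the reactant end of the path at ωB97M-V/def2-TZVP//B3LYP-D3(BJ)/def2-SVP in the gas phase.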